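`C[Si:2](C)(C)[CH2:3][C:7](C1CC1)=[O:4]>>C[Si:2](C)(C)[O:4][C:7](C1CC1)=[CH2:3]`

`COC(=O)[C:7](=[O:4])[CH2:3][Si:2](C)(C)C>>COC(=O)[C:7]([O:4][Si:2](C)(C)C)=[CH2:3]`

The two reactions shown share their class: either one, taken from left to right as drawn, is a 1,3-shift of a silyl group from carbon to oxygen.

The cyclopropyl member and the methoxycarbonyl member share the same four labelled atoms: Si2, which carries three methyl groups, the methylene carbon C3, the carbon C7 and the oxygen O4. On the left-hand side of each reaction stands a ketone. There C7 is the carbonyl carbon, double-bonded to O4 and singly bonded to C3, and C3 carries Si2. On the right-hand side of each stands a silyl enol ether. There C3 is a terminal methylene carbon, double-bonded to C7, and O4 links C7 to Si2. The right-hand side has an Si2-O4 bond that the left-hand side lacks, and the Si2-C3 bond is gone. C3-C7 is drawn single on the left and double on the right; C7-O4 is drawn double on the left and single on the right. The one group that is changed is the substituent on C7: a cyclopropyl ring in the cyclopropyl member, a methoxycarbonyl group in the methoxycarbonyl member. On both sides of both reactions this group sits directly on C7, an atom whose bonds change.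

Reaction energies are ranked with their signs, the more negative being the lower, and not ranked at 1.0 kcal/mol or less apart; the four numbers rest on the structures optimised in the gas phase; what is compared throughout is the electronic reaction energy at B3LYP-D3(BJ)/def2-SVP; both reaction energies are defined alike: the difference between the reactant and the product, each at its lowest located minimum, with the left-hand side subtracted.

Taken in the gas phase, the reaction energy is -5.8 kcal/mol in the cyclopropyl member's case and -13.5 kcal/mol in the methoxycarbonyl member's; the methoxycarbonyl member's reaction energy is the lower of the two, by 7.7 kcal/mol.

In a conductor-like polarizable continuum model of toluene, -4.8 kcal/mol is computed as the reaction energy of the cyclopropyl member, -11.8 kcal/mol as that of the methoxycarbonyl member; the two differ by 7.0 kcal/mol, with the methoxycarbonyl member the lower.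

Subtracting the cyclopropyl member's reaction energy from the methoxycarbonyl member's gives the energy of a formal exchange: the methoxycarbonyl member's reaction forwards, the cyclopropyl member's backwards.

Between the gas phase and the conductor-like model of toluene the shifts in reaction energy are +1.0 kcal/mol for the cyclopropyl member, +1.7 kcal/mol for the methoxycarbonyl member: the difference goes from -7.7 kcal/mol to -7.0 kcal/mol, a change of 0.7 kcal/mol.

For 196 pairs from 185 reactions of the class, a reaction energy shifts by 1.0 kcal/mol in the median, a difference by 0.2 kcal/mol (sizes only); eight in ten differences change by 0.4 kcal/mol at most; a lower member can be named in the gas phase in 145 pairs: in the conductor-like model of toluene the same member is lower in 143, the other in none, and the call is too close in 2; that count includes this pair.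

On a further pair from this class, carry the difference in the gas phase over unchanged; eight times out of ten the difference in the conductor-like model of toluene lies within 0.4 kcal/mol of that; of the 145 ranked pairs the ranking survives in 143; the 0.2 kcal/mol of a difference compares with 1.0 kcal/mol for a reaction energy on its own: at least double; the accuracy of the continuum model is not what these counts test.

In this pair the difference changes by 0.7 kcal/mol, outside the rule's 0.4 kcal/mol; the ranking is the same both times: the methoxycarbonyl member lies lower in the gas phase and in the conductor-like model of toluene.

How often such an estimate holds was counted on some computed cases of the class; for further cases it may hold less often.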